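Groups at the reacting atoms in `Fc1c(F)c(F)c(-c2cccc([C:8]3=[CH:4][C:1](=[O:10])[C:2](=[O:3])[O:9]3)c2)c(F)c1F>>Fc1c(F)c(F)c(-c2cccc([C:8]([CH:4]=[C:1]=[O:10])=[O:9])c2)c(F)c1F.[C-:2]#[O+:3]`, as drawn: C2 carries O3 as a carbonyl oxygen and has O9 and C1 as its ring neighbours, while C1 carries O10 as a second carbonyl oxygen and is also bonded to C4. As drawn, from left to right, this step is a loss of carbon monoxide from a furan-2,3-dione to an alpha-oxoketene.

The reactant `[O:10]=[C:1]1[CH:4]=[C:8](c2cccc(-c3c(F)c(F)c(F)c(F)c3F)c2)[O:9][C:2]1=[O:3]` is built on a five-membered ring with one ring oxygen. C8 and C4 are joined by the ring's double bond. C4 carries one hydrogen. C8 carries a benzene ring, and that benzene ring bears a pentafluorophenyl group meta to C8.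

Two molecules stand on the product side. One is the alpha-oxoketene `[O:10]=[C:1]=[CH:4][C:8](=[O:9])c1cccc(-c2c(F)c(F)c(F)c(F)c2F)c1`, an open chain running from the aryl group through C8 and C4 to C1 and O10, with O9 as a ketone oxygen on C8 and with C1 doubly bonded to both C4 and O10. The other is carbon monoxide `[C-:2]#[O+:3]`, made of C2 and O3, drawn with a formal negative charge on C2 and a formal positive charge on O3.

Two bonds break: O9-C2 and C2-C1. These are the two links that tie C2 into the ring. No bond forms between atoms that were apart in the reactant. O9-C8 rises to a double bond, C1-C4 rises to a double bond, and C4-C8 drops to a single bond. C2-O3, a double bond in the reactant, is drawn as a triple bond in carbon monoxide.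

Electronic energies in the gas phase are used throughout; each reaction energy is taken between the separate, relaxed molecules of the two sides; one set of geometries, optimised at B3LYP-D3(BJ)/def2-SVP, serves both levels. For this step the calculation gives a reaction energy of 22.0 kcal/mol at B3LYP-D3(BJ)/def2-SVP and of 13.8 kcal/mol at ωB97M-V/def2-TZVP; the shift is -8.2 kcal/mol. Over 350 counted steps of this class, the median shift is -8.0 kcal/mol, with eight of ten between -8.7 kcal/mol and -6.3 kcal/mol; this step, one of those counted, lies inside that span. For a further step of this class, its reaction energy at B3LYP-D3(BJ)/def2-SVP less 8.0 kcal/mol stands for the one at ωB97M-V/def2-TZVP, give or take 1.7 kcal/mol (how far the span above reaches from its median); such a margin covers the move from one level to the other and says nothing of the error left at the second. For this step the rule yields 22.0 kcal/mol less 8.0 kcal/mol, that is 14.0 kcal/mol; the calculation at ωB97M-V/def2-TZVP has 13.8 kcal/mol; 0.2 kcal/mol apart, inside the margin.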